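In `C[C:10](C)=[CH:5]F.O=[N+]([O-])c1cccc([C:3](=[O:7])[O:4][OH:8])c1>>C[C:10]1(C)[C@H:5](F)[O:8]1.O=[N+]([O-])c1cccc([C:3]([OH:7])=[O:4])c1`, the bonds to be made are C10-O8, C5-O8 and H8-O7, and the bonds to be broken are O8-H8 and O8-O4. O8 starts in the peroxy unit of `[O:7]=[C:3]([O:4][OH:8])c1cccc([N+](=O)[O-])c1`, bonded to O4 and carrying H8. It ends as the bridge of the three-membered ring of `C[C:10]1(C)[O:8][C@H:5]1F`, bonded to both C5 and C10. H8 passes to O7, the oxygen drawn double-bonded to C3, and the acid `[O:4]=[C:3]([OH:7])c1cccc([N+](=O)[O-])c1` carries it there. On that carbon, C3-O7 drops to a single bond and O4-C3 rises to a double bond. In `C[C:10](C)=[CH:5]F`, C10 carries two methyl groups and C5 carries one fluorine and one hydrogen; C10-C5 drops to a single bond. The nitro group on the aromatic ring stands unchanged on both sides. The step drawn here, read from left to right, is an epoxidation of an alkene by a peracid (the Prilezhaev reaction).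

The saddle point of this step and the minima on both sides were optimised at B3LYP-D3(BJ)/def2-SVP, and each other level is a single point on those geometries. What does going from the geometry's own level to each of the others do to the barrier? And how high is the barrier at each level? Unless the sentence names something else, read every energy as electronic energy at B3LYP-D3(BJ)/def2-SVP in the gas phase and every barrier as measured from the separated molecules.

The level that changes only the basis set comes at the start: set against B3LYP-D3(BJ)/def2-SVP, B3LYP-D3(BJ)/def2-TZVP//B3LYP-D3(BJ)/def2-SVP raises the barrier, counted from the separated molecules, by 2.2 kcal/mol; both barriers are in electronic energy in the gas phase. Two levels remain, each with another functional on that basis set. For the first of them, set against B3LYP-D3(BJ)/def2-SVP, M06-2X/def2-TZVP//B3LYP-D3(BJ)/def2-SVP raises the barrier, counted from the separated molecules, by 15.4 kcal/mol; both barriers are in electronic energy in the gas phase. For the second, set against B3LYP-D3(BJ)/def2-SVP, PBE0-D3(BJ)/def2-TZVP//B3LYP-D3(BJ)/def2-SVP raises the barrier, counted from the separated molecules, by 5.6 kcal/mol; both barriers are in electronic energy in the gas phase.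

Now the barriers themselves, in the same sequence of levels, with the geometry's own level at the head. With the saddle point and the minima on both sides kept as optimised at B3LYP-D3(BJ)/def2-SVP, the barrier in electronic energy above the separated molecules in the gas phase comes to 7.6 kcal/mol at B3LYP-D3(BJ)/def2-SVP, 9.8 kcal/mol at B3LYP-D3(BJ)/def2-TZVP, 23.0 kcal/mol at M06-2X/def2-TZVP and 13.2 kcal/mol at PBE0-D3(BJ)/def2-TZVP.

What energy separates the two sides of the step? The calculation arrives at a reaction energy that comes to -57.2 kcal/mol in electronic energy between the separate, relaxed molecules of the two sides at B3LYP-D3(BJ)/def2-SVP in the gas phase. Next in the same sequence comes a reaction energy that comes to -53.8 kcal/mol in electronic energy between the separate, relaxed molecules of the two sides at B3LYP-D3(BJ)/def2-TZVP//B3LYP-D3(BJ)/def2-SVP in the gas phase. Third stands a reaction energy that comes to -61.4 kcal/mol in electronic energy between the separate, relaxed molecules of the two sides at M06-2X/def2-TZVP//B3LYP-D3(BJ)/def2-SVP in the gas phase. The sequence closes with a reaction energy that comes to -59.0 kcal/mol in electronic energy between the separate, relaxed molecules of the two sides at PBE0-D3(BJ)/def2-TZVP//B3LYP-D3(BJ)/def2-SVP in the gas phase. Outside that comparison, ωB97M-V/def2-TZVP, which benchmarks usually find more accurate, gives this step a barrier of 19.0 kcal/mol on the same geometries. ωB97M-V/def2-TZVP also gives this step a reaction energy of -59.0 kcal/mol, though there it is not clearly the better level.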